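Start with the groups that sit on the reacting atoms, here in the reaction as drawn: `C/[C:7]([N:9]=[N+:3]=[N-:6])=[N:4]\c1ccc(F)cc1>>C[c:7]1[n:9][n:3][n:6][n:4]1-c1ccc(F)cc1`. As drawn, from left to right, this step is an azide-tetrazole ring closure. What does C7 carry in the reactant? Three things: a methyl group, the azide chain through N9, and a double bond to N4. And N4? Its other substituent is a phenyl ring with a fluorine opposite the point of attachment, and N4 bears no hydrogen. The double bond N4-C7 is drawn with that aryl group cis to the methyl group, and so trans to the azide chain. Now walk along the chain from C7. N9 is joined to C7 by a single bond and to N3 by a double bond. N3 carries the formal positive charge, and N6, at the end of the chain, carries the formal negative charge. N3-N6 is drawn as a double bond. The reacting atoms thus make an open chain, N4, C7, N9, N3, N6, with a nitrogen at each end. Which bonds change? One bond forms, N4-N6, joining the two ends of that chain, and no bond breaks. C7-N9 rises to a double bond, and N4-C7 and N3-N9 drop to single bonds. What is new in the product, `C[c:7]1[n:9][n:3][n:6][n:4]1-c1ccc(F)cc1`? The formal charges are gone, and a five-membered ring of one carbon and four nitrogens is closed by N4-N6. C7 still bears the methyl group, and N4 now bears three single bonds: to C7, to N6 and to the fluorophenyl ring. Gas phase, electronic energies, barriers from the reactant at its lowest located minimum; the geometries come from B3LYP-D3(BJ)/def2-SVP. This step's barrier is 14.9 kcal/mol at B3LYP/def2-SVP and 14.1 kcal/mol at B3LYP-D3(BJ)/def2-SVP: it moves by -0.8 kcal/mol. Among the 355 steps of its class computed alike the median move is -0.6 kcal/mol; between -1.0 kcal/mol and -0.5 kcal/mol lie eight of ten: this step lies inside that span. A next step of this class computed alike: its barrier at B3LYP/def2-SVP plus the class's median, give or take 0.4 kcal/mol, is what to expect at B3LYP-D3(BJ)/def2-SVP: it held in eight of ten or more of these steps. This step's own sum, 14.3 kcal/mol, misses its barrier at B3LYP-D3(BJ)/def2-SVP by 0.2 kcal/mol: within the allowance.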